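I start where the forecaster started. The forecaster thought of an acyl shift inside one molecule. Let me check that against the drawing myself.

The starting material is `C[C:6](=O)[CH:3](C)[C:2](N)=[O:7]`. C3 is the middle carbon. It carries a methyl group, the acetyl carbon C6 and the amide carbon C2. O7 is the oxygen on C2. The product is `C[C:6](=O)[O:7]/[C:2](N)=[CH:3]/C`. There C6 sits on O7. So C6-O7 forms. C6-C3 breaks. C2-C3 rises to a double bond. C2-O7 drops to a single bond. I count the reacting atoms: C6, C3, C2, O7. Four atoms, one ring. I commit to that and move on.

Now the forecaster's case for the height of the climb. The forecaster reasoned that a ring of four atoms is a costly shape for a transition state. It reasoned that the carbonyl group on C6 could take up some electron density as the carbon migrates. The forecaster argued that no base, no solvent and no outside nucleophile would be there to help. The amino group on C2 was thought to make O7 a keener nucleophile, which should take something off the climb. The methyl group on C3 was expected to steady the growing double bond. The forecaster held that neither effect would alter the basic view of a hard rearrangement of one molecule alone.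

Next, the place of the transition state. The forecaster reasoned that the starting material should be the more stable side, since it keeps two carbonyl groups. It reasoned that the product would trade a strong carbon-oxygen double bond for a carbon-carbon double bond. An energy-consuming step should then have a transition state like the product, so the forecaster expected a late one. From that the forecaster inferred that the new bond to oxygen should already be fairly tight. It thought that the departing carbon-carbon bond would be stretched a good way.

That is the expectation. Now I go to the geometry. I need two anchors. The calculation gives C6-C3 measuring 1.54 Å at the reactant end of the path. It also gives C6-O7 measuring 1.35 Å at the product end of the path. Between those anchors lies the saddle point, where the calculation gives 1.71 Å for C6-O7 and 2.15 Å for C6-C3 at the transition state.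

Lengths alone do not satisfy me. I want bond orders. A word on what they mean: the bond orders are of Wiberg's kind, in the IAO basis and the charges are IAO charges, at B3LYP-D3(BJ)/def2-SVP. At the saddle point the calculation finds C6-O7 with a bond order of 0.52 at the transition state and C6-C3 with a bond order of 0.35. The two flanking bonds of the ring come out as C2-C3 with a bond order of 1.25 and C2-O7 with a bond order of 1.23. As shares of the whole change, C6-O7 has made 48% of its change in bond order, and C6-C3 has made 64% of its change in bond order. On the average of the pair, the two forming and breaking bonds have made 56% of their change in bond order on average. The calculation also gives a synchronicity of 0.86 at the transition state. As for the course of the path, the path has a single stage.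

Where does the charge go? The migrating carbon begins as C6 with a charge of 0.39 e at the reactant end of the path, and the carbon it leaves as C3 with a charge of -0.20 e. At the saddle point the calculation has C6 with a charge of 0.47 e at the transition state and C3 with a charge of -0.32 e.

Now the energies. The convention comes in here: energies are given in electronic energy at ωB97M-V/def2-TZVP//B3LYP-D3(BJ)/def2-SVP in the gas phase, unless something else is named, and a barrier is counted from the minimum at the reactant end of the path. The calculation gives a barrier of 54.6 kcal/mol in electronic energy above the minimum at the reactant end of the path at ωB97M-V/def2-TZVP//B3LYP-D3(BJ)/def2-SVP in the gas phase. For the two ends it gives a reaction energy of 17.4 kcal/mol in electronic energy between the minima at the two ends of the path at ωB97M-V/def2-TZVP//B3LYP-D3(BJ)/def2-SVP in the gas phase.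

I take the guesses one at a time. On the new bond: the blind forecast of 1.85 Å for C6-O7 at the transition state came out 0.14 Å too long, which counts as a hit. On the bond that goes: the forecast of 2.15 Å for C6-C3 came out exactly right, which counts as a hit. On the place of the saddle point along the path: the blind forecast that the transition state would be late does not hold: the transition state is central. On the climb: the blind forecast of 48.0 kcal/mol for the barrier in electronic energy above the minimum at the reactant end of the path at ωB97M-V/def2-TZVP//B3LYP-D3(BJ)/def2-SVP in the gas phase came out 6.6 kcal/mol too low.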